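`CC[C:6]#[N+:9][CH2-:3].C/[CH:7]=[CH:5]\CC#N>>CC[C:6]1=[N:9][CH2:3][C@@H:7](C)[C@H:5]1CC#N`

`CC[C:6]#[N+:9][CH2-:3].C/[CH:7]=[CH:5]\C(F)(F)F>>CC[C:6]1=[N:9][CH2:3][C@H:7](C)[C@@H:5]1C(F)(F)F`

Taken from left to right as drawn, each of the two reactions is a 1,3-dipolar cycloaddition of a nitrile ylide to an alkene.

The cyanomethyl member and the trifluoromethyl member have the same nitrile ylide on the left-hand side: C6 carries an ethyl group and a triple bond to N9, and the formally positive N9 is joined to the formally negative methylene carbon C3. The second molecule on the left-hand side, in both members, is an alkene with a double bond between C5 and C7 and a methyl group on C7. The right-hand side of each member is a single molecule, a five-membered ring with one nitrogen atom. That ring runs from N9 through C3, C7 and C5 to C6 and back to N9. In both members, C6-C5 forms and C3-C7 forms. C5-C7 drops to a single bond. The triple bond between carbon and nitrogen is a double bond in the ring, and the formal charges are gone. The one group that is changed sits on C5, an atom whose bonds change, on both sides of each reaction. In the cyanomethyl member it is a methylene carbon bearing a cyano group; in the trifluoromethyl member it is a carbon bearing three fluorine atoms.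

A reaction energy is, for both members, the difference between the separate, relaxed molecules of the two sides, left-hand side subtracted from right-hand side; what is compared throughout is the electronic reaction energy at B3LYP-D3(BJ)/def2-SVP; in the solvent model no structure is relaxed again: reactants and products stand as optimised in the gas phase; a difference of 1.0 kcal/mol or less is too close to call; above that, the lower reaction energy is the more negative or less positive one. Taken in the gas phase, the reaction energy is -71.8 kcal/mol in the cyanomethyl member's case and -74.0 kcal/mol in the trifluoromethyl member's; the trifluoromethyl member's reaction energy is the lower of the two, by 2.2 kcal/mol. In a conductor-like polarizable continuum model of acetonitrile the reaction energy of the cyanomethyl member is -71.6 kcal/mol and that of the trifluoromethyl member -73.0 kcal/mol, so that the trifluoromethyl member lies 1.4 kcal/mol lower. The difference, the trifluoromethyl member's reaction energy less the cyanomethyl member's, is what a formal exchange would cost or give: the trifluoromethyl member's reaction forwards together with the cyanomethyl member's backwards. Between the gas phase and the conductor-like model of acetonitrile the shifts in reaction energy are +0.2 kcal/mol for the cyanomethyl member, +1.0 kcal/mol for the trifluoromethyl member; the difference reads -2.2 kcal/mol in the gas phase and -1.4 kcal/mol in the conductor-like model of acetonitrile and so changes by 0.8 kcal/mol. The count for this class covers 328 pairs built from 315 reactions: a reaction energy shifts by 0.5 kcal/mol in the median, a difference by 0.4 kcal/mol (sizes only); eight in ten differences change by 0.7 kcal/mol at most; of 225 pairs with a lower member in the gas phase, that member is still the lower in the conductor-like model of acetonitrile in 216, the other one in none, and the call is too close in 9; this pair is one of the pairs counted for the class. Looking ahead to the next pair of this class, the difference in the conductor-like model of acetonitrile can be put equal to the one in the gas phase, a rule that is off by 0.7 kcal/mol or less eight times out of ten; the ranking is kept in 216 of 225 ranked pairs; for a single reaction energy the median shift is 0.5 kcal/mol: above a difference's 0.4 kcal/mol, yet under twice that; the 0.7 kcal/mol reflects how the differences scatter, not how accurate the continuum model is. In this pair the difference changes by 0.8 kcal/mol, outside the rule's 0.7 kcal/mol; the trifluoromethyl member stays the lower member, in the gas phase and in the conductor-like model of acetonitrile.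

How often such an estimate holds was counted on some computed cases of the class; for further cases it may hold less often.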